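Student: When somebody quotes the barrier of this rearrangement, which number do they mean?

Start with the structures. The reactant `CNC(=O)[C@H:5]([CH2:8][CH:1]=[CH2:7])[CH:2]=[CH2:6]` has a saturated carbon, C5, that bears three groups: the methylamide carbonyl, a vinyl group made of C2 and C6, and an allyl chain that runs from C8 through C1 to C7. In the product `CNC(=O)/[CH:5]=[CH:2]/[CH2:6][CH2:7][CH:1]=[CH2:8]` the amide carbonyl sits on a double bond. To get there, C7-C6 forms and C8-C5 breaks. C1-C8 and C5-C2 each rise to a double bond, while C7-C1 and C2-C6 each drop to a single bond. At the transition state the six reacting atoms make a ring in a chair shape.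

From the structures alone, the forecaster reasoned that the new alkene would gain in substitution and in conjugation with the amide carbonyl, and it reasoned that the step should therefore release energy. For the climb, the forecaster thought that a carbonyl group on C5 would stabilise the character developing at that end of the breaking bond, so the barrier should lie somewhat under that of the unsubstituted parent diene.

Now a convention is needed: barriers are counted from the reactant at its lowest located minimum; unless something else is named they are given in electronic energy, in the gas phase, at ωB97M-V/def2-TZVP//B3LYP-D3(BJ)/def2-SVP. For this saddle point the calculation finds a barrier of 36.5 kcal/mol in electronic energy above the reactant at its lowest located minimum at ωB97M-V/def2-TZVP//B3LYP-D3(BJ)/def2-SVP in the gas phase. On that height, the blind forecast of 30.0 kcal/mol for the barrier in electronic energy above the reactant at its lowest located minimum at ωB97M-V/def2-TZVP//B3LYP-D3(BJ)/def2-SVP in the gas phase lies 6.5 kcal/mol under the calculated value. The blind forecast of -9.0 kcal/mol for the reaction energy in electronic energy between the separate, relaxed molecules of the two sides at ωB97M-V/def2-TZVP//B3LYP-D3(BJ)/def2-SVP in the gas phase lies 8.0 kcal/mol under the calculated value.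

Next, change the kind of energy. Adding vibrations at rest yields a barrier of 35.6 kcal/mol in electronic energy with zero-point energy above the reactant at its lowest located minimum at ωB97M-V/def2-TZVP//B3LYP-D3(BJ)/def2-SVP in the gas phase. The enthalpy of activation is the difference in heat content between saddle point and reactant, thermal terms included. Here it appears as a barrier of 35.0 kcal/mol in enthalpy above the reactant at its lowest located minimum at ωB97M-V/def2-TZVP//B3LYP-D3(BJ)/def2-SVP in the gas phase. The harmonic treatment then leads to a barrier of 36.8 kcal/mol in free energy (harmonic, 1 atm) above the reactant at its lowest located minimum at ωB97M-V/def2-TZVP//B3LYP-D3(BJ)/def2-SVP in the gas phase. With the other handling of soft vibrations and the other standard state, one has a barrier of 36.5 kcal/mol in free energy (low modes after Grimme, 1 M) above the reactant at its lowest located minimum at ωB97M-V/def2-TZVP//B3LYP-D3(BJ)/def2-SVP in the gas phase.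

Finally, keep the geometries and change the level: the barrier in electronic energy above the reactant at its lowest located minimum in the gas phase, always with the saddle point and the minima on both sides as optimised at B3LYP-D3(BJ)/def2-SVP, comes to 30.2 kcal/mol at B3LYP-D3(BJ)/def2-SVP, 29.5 kcal/mol at B3LYP-D3(BJ)/def2-TZVP, 36.5 kcal/mol at ωB97X-D/6-311+G(d,p), 36.5 kcal/mol at ωB97X-D/def2-TZVP and 36.5 kcal/mol at ωB97M-V/def2-TZVP.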